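What happens to this sulfur ring, and how high is the climb?

Let us take it slowly and begin with the drawing, because everything that follows can be reasoned from it. Here is the step: `C[Si](C)(C)[C:6]1=[CH:1][C:5](C)(C)[S:7][CH:8]=[CH:2]1>>C[Si](C)(C)/[C:6]([CH:1]=[C:5](C)C)=[CH:2]/[CH:8]=[S:7]`. The two methyl groups sit on C5, the saturated ring carbon, which is bonded to S7 and C1. The trimethylsilyl group sits on C6, whose ring neighbours are C1 and C2. C1, C2 and C8 each carry one hydrogen. Read the ring around: S7, C8, C2, C6, C1, C5, and back to S7. The drawn ring has six members.

Now compare the two sides. S7-C5 breaks. C5-C1 rises to a double bond, C6-C2 rises to a double bond, and S7-C8 rises to a double bond. C1-C6 drops to a single bond, and C2-C8 drops to a single bond.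

As drawn, from left to right, this step is a six-electron ring opening of a 2H-thiopyran, in which the bond from sulfur to the saturated ring carbon breaks, to an open-chain thiocarbonyl compound with a cis middle double bond.

From the structures alone, one would expect the double bonds to shift while S7-C5 stretches. The forecaster reasoned that all of this would pass through one cyclic transition state. The path should then run in a single stage with no intermediate. The forecaster judged that the new carbon-sulfur double bond would be a poor pi bond, so the open chain should lie above the closed ring. A step of that kind should have a late transition state. The forecaster concluded that the thiocarbonyl end should raise the barrier and that the methyl groups on C5 should lower it somewhat.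

Now we can walk the path. The level is B3LYP-D3(BJ)/def2-SVP in the gas phase, the energies are given in electronic energy and a barrier is counted from the minimum at the reactant end of the path, unless something else is named. One more convention applies: bond orders are Wiberg bond orders in the IAO basis.

Take S7-C5 as the bond to watch: 3% of the way along the stretch of the path in which the bonds change, the electronic energy at B3LYP-D3(BJ)/def2-SVP in the gas phase lies 6.6 kcal/mol above the minimum at the reactant end of the path; S7-C5 measures 2.01 Å (bond order 0.89).

Where does the transition state lie? The transition state comes at 66% of the stretch of the path in which the bonds change. The blind forecast that the transition state would be late holds: judged by how far the bond change has come at the transition state, 72% (under 40% early, over 60% late), the transition state is late; the per cent of the stretch says where it lies on the way, which is another measure.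

How high is that saddle point? The calculation gives a barrier of 32.0 kcal/mol in electronic energy above the minimum at the reactant end of the path at ωB97M-V/def2-TZVP//B3LYP-D3(BJ)/def2-SVP in the gas phase. Beside it stands a barrier of 23.6 kcal/mol in electronic energy above the minimum at the reactant end of the path at B3LYP-D3(BJ)/def2-SVP in the gas phase. The blind forecast of 31.0 kcal/mol for the barrier in electronic energy above the minimum at the reactant end of the path at B3LYP-D3(BJ)/def2-SVP in the gas phase lies 7.4 kcal/mol over the calculated value.

On the shape of the path, the blind forecast that the path would run in one stage holds: the path has a single stage.

Once more the bond to watch is S7-C5: 97% of the way along the stretch of the path in which the bonds change, the electronic energy at B3LYP-D3(BJ)/def2-SVP in the gas phase lies 21.7 kcal/mol above the minimum at the reactant end of the path; S7-C5 measures 2.91 Å (bond order 0.09).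

From the point at 97% of that stretch the energy has 3.5 kcal/mol yet to fall to the minimum at the product end of the path. The step as a whole has an 18.2 kcal/mol reaction energy in electronic energy between the minima at the two ends of the path at B3LYP-D3(BJ)/def2-SVP in the gas phase.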